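Which bonds have to be made and broken in `[F:7][C:5][F:8].CC(C)(C(=O)C(F)(F)F)[C:2]#[CH:1]>>CC(C)(C(=O)C(F)(F)F)[C:2]1=[CH:1][C@@:5]1([F:7])[F:8]`, and what stands at the reacting atoms?

As drawn, from left to right, this step is an addition of a singlet carbene to an alkyne (a cyclopropene forms).

The bonds C5-C1 and C5-C2 have to be made. No bond is drawn as broken outright. The triple bond between C1 and C2 in the reactant stands as a double bond between the same two atoms in the product.

Two molecules stand on the left. The first, `[F:7][C:5][F:8]`, is difluorocarbene: C5 is neutral, has two bonds, to F7 and F8, and carries no hydrogen. The second, `[CH:1]#[C:2]C(C)(C)C(=O)C(F)(F)F`, is a terminal alkyne: C1 carries a hydrogen, and C2 is bonded to a carbon that holds two methyl groups and a carbonyl group, whose carbon in turn bears a trifluoromethyl group.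

One molecule stands on the right, `CC(C)(C(=O)C(F)(F)F)[C:2]1=[CH:1][C:5]1([F:7])[F:8]`, a cyclopropene. Its three-membered ring consists of C1, C2 and C5. C5 is the ring carbon with four single bonds, to C1, C2, F7 and F8.

The comparison is of electronic energies in the gas phase; both levels are run on one set of geometries, from B3LYP-D3(BJ)/def2-SVP; a reaction energy is the difference between the separate, relaxed molecules of the two sides. For this step the calculation gives a reaction energy of -53.7 kcal/mol at M06-2X/def2-TZVP and of -50.2 kcal/mol at ωB97M-V/def2-TZVP: a shift of +3.5 kcal/mol. Within the class, over 239 counted steps, the shift has a median of +2.7 kcal/mol, eight of ten from +1.9 kcal/mol to +3.4 kcal/mol; among those counted, this step lies over that span. For a further step in this class, the reaction energy at ωB97M-V/def2-TZVP is estimated as the one at M06-2X/def2-TZVP plus 2.7 kcal/mol; the margin is 0.8 kcal/mol, that span's farthest reach from its median; the margin is on the shift between the two levels alone, not on how accurate either level is. Applied to this step, the rule turns -53.7 kcal/mol into -51.0 kcal/mol (plus 2.7 kcal/mol); the value computed at ωB97M-V/def2-TZVP is -50.2 kcal/mol; 0.8 kcal/mol apart, inside the margin; since the margin is the span's longer side, a step beyond the end nearer the median can still lie inside it.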